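The two bonds that have to break in `COC(=O)[C:5]1=[CH:2][C@H:4]2C[C@](C)(C=O)[C@@H:8]1[O:3][C:9]2=O>>COC(=O)[C:5]1=[CH:8][C@@](C)(C=O)C[CH:4]=[CH:2]1.O=[C:9]=[O:3]` are C4-C9 and C8-O3. The step drawn here, read from left to right, is a retro-Diels-Alder loss of carbon dioxide from the bicyclic adduct of a 2-pyrone and an alkene. The reactant is built on a six-membered carbocycle of C5, C2, C4, C8 and two other carbons, a methylene carbon and a quaternary carbon. C4 and C8 are the bridgeheads, and a bridge of two atoms spans them: C4 is bonded to the carbonyl carbon C9, C9 to the ring oxygen O3, and O3 to C8, a cyclic ester. C2 and C5 carry the one double bond of the carbocycle, with a hydrogen on C2 and the methyl ester group on C5. C4 bears a hydrogen and the methylene carbon. C8 bears a hydrogen and the quaternary carbon, which carries a methyl group and a formyl group. C9 leaves with O3 as carbon dioxide, and the O3-C9 bond rises to a double bond beside the carbonyl oxygen that C9 already holds. In the carbocycle, C4-C2 rises to a double bond, C5-C8 rises to a double bond, and C2-C5 drops to a single bond. What is new in the ring left behind is a diene: C4 and C8 each bear one hydrogen and are now alkene carbons, and the two double bonds share the link C2-C5. Counted from the reactant at its lowest located minimum: electronic energies, gas phase, geometries from B3LYP-D3(BJ)/def2-SVP throughout. At M06-2X/def2-TZVP this step's barrier is 39.3 kcal/mol, at ωB97M-V/def2-TZVP 38.9 kcal/mol: a move by -0.4 kcal/mol. Its class, 244 steps computed alike, has a median of -0.5 kcal/mol for that change, with eight of ten from -0.7 kcal/mol to -0.2 kcal/mol: this step lies inside that span. With the median of the class added, the barrier at M06-2X/def2-TZVP met the one at ωB97M-V/def2-TZVP within 0.3 kcal/mol in eight of ten or more of the counted steps; the same sum and allowance serve for a next step computed alike. With nothing added this step's barriers at M06-2X/def2-TZVP and at ωB97M-V/def2-TZVP lie 0.4 kcal/mol apart; the sum with the median, 38.8 kcal/mol, is 0.1 kcal/mol off, within the allowance. The 244 steps counted include this step.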